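Look at the reactant with me, `[H]/N=[C:7](\[N:6]=[C:3](N)N)[O:8]N`, and read off what sits where. C7 carries an imine nitrogen with its hydrogen, the oxygen O8, and the bridging nitrogen N6. O8 in turn holds an amino group. N6 is drawn doubly bonded to C3, and C3 bears two amino groups. Now the product, `N=[C:7]=[N:6][C:3](N)(N)[O:8]N`. Where has O8 gone? It sits on C3, which now has four single bonds: to N6, to O8 and to its two amino groups. C7 is left with two nitrogen neighbours, each drawn with a double bond.

Which bonds have to change, then? C3-O8 forms. C7-O8 breaks. C3-N6 drops to a single bond. C7-N6 rises to a double bond. So the aminooxy group moves from one carbon to the other across N6, and at the saddle point the reacting atoms C3, N6, C7 and O8 form a ring of four atoms.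

The saddle point and the minima on both sides of it were optimised at B3LYP-D3(BJ)/def2-SVP; the other levels are single points on those structures. Here is what is open. How high is the climb for this shift of O8? And how much does that number move when you go from the level of the geometries to each of the others? Before any energy, you need the convention: unless something else is named, an energy here is an electronic energy at B3LYP-D3(BJ)/def2-SVP in the gas phase, and a barrier is counted from the minimum at the reactant end of the path.

Take the shifts one level at a time, beginning with the closest relative by name. What happens when only the dispersion correction is taken out of the name? In the calculation, in electronic energy in the gas phase, the change from B3LYP-D3(BJ)/def2-SVP to B3LYP/def2-SVP//B3LYP-D3(BJ)/def2-SVP raises the barrier, counted from the minimum at the reactant end of the path, by 1.3 kcal/mol. Next comes a different functional with a different basis set: in electronic energy in the gas phase, the change from B3LYP-D3(BJ)/def2-SVP to M06-2X/def2-TZVP//B3LYP-D3(BJ)/def2-SVP raises the barrier, counted from the minimum at the reactant end of the path, by 5.3 kcal/mol. And the third one? There, in electronic energy in the gas phase, the change from B3LYP-D3(BJ)/def2-SVP to ωB97M-V/def2-TZVP//B3LYP-D3(BJ)/def2-SVP raises the barrier, counted from the minimum at the reactant end of the path, by 1.8 kcal/mol.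

Now you can meet the barriers themselves, in the same order of levels: keeping the structures of the saddle point and of the minima on both sides as B3LYP-D3(BJ)/def2-SVP gave them, the barrier in electronic energy above the minimum at the reactant end of the path in the gas phase is 50.1 kcal/mol at B3LYP-D3(BJ)/def2-SVP, 51.4 kcal/mol at B3LYP/def2-SVP, 55.3 kcal/mol at M06-2X/def2-TZVP and 51.8 kcal/mol at ωB97M-V/def2-TZVP.

What about the two ends of the path? At the level of the geometries the step comes out with a reaction energy of 25.0 kcal/mol in electronic energy between the minima at the two ends of the path at B3LYP-D3(BJ)/def2-SVP in the gas phase. The first single point has a reaction energy of 25.3 kcal/mol in electronic energy between the minima at the two ends of the path at B3LYP/def2-SVP//B3LYP-D3(BJ)/def2-SVP in the gas phase. The second yields a reaction energy of 21.5 kcal/mol in electronic energy between the minima at the two ends of the path at M06-2X/def2-TZVP//B3LYP-D3(BJ)/def2-SVP in the gas phase. The third and final one returns a reaction energy of 21.3 kcal/mol in electronic energy between the minima at the two ends of the path at ωB97M-V/def2-TZVP//B3LYP-D3(BJ)/def2-SVP in the gas phase.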